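`C/[N+:8]([CH2-:7])=[CH:3]/[C:4](C)=[O:2].c1coc([C:5]#[CH:9])n1`

Notes on this one, starting from what the drawing gives. On the first partner N8 holds the formal positive charge and a methyl group, and it stands between two carbons. C3 is double-bonded to N8 and carries one hydrogen and an acetyl group, so the carbonyl carbon C4 sits right next to it, with O2 on C4. C7 is a methylene end with the formal negative charge. On the second partner C9 is the alkyne carbon with the hydrogen, and C5 is the alkyne carbon that carries an oxazole ring, attached through the ring carbon between the ring oxygen and the ring nitrogen.

As drawn: `C/[N+:8]([CH2-:7])=[CH:3]/[C:4](C)=[O:2].c1coc([C:5]#[CH:9])n1>>C[N:8]1[CH2:7][C:5](c2ncco2)=[CH:9][C@@H:3]1[C:4](C)=[O:2]`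

The step drawn here, read from left to right, is a 1,3-dipolar cycloaddition of an azomethine ylide to an alkyne.

Reading the labels, two bonds form: C3-C9 and C7-C5. So the acetyl-bearing C3 ends up on the hydrogen-bearing C9, and the methylene C7 on C5, the carbon with the oxazole ring. C9-C5 is drawn triple in the alkyne and double in the product, and C3-N8 is drawn double in the ylide and single in the product. The product has a five-membered ring with one nitrogen atom in it.

For the numbers below, unless the sentence names something else, read every energy as electronic energy at B3LYP-D3(BJ)/def2-SVP in the gas phase and every barrier as measured from the complex of the two partners. Also, by bond order is meant the Wiberg bond order in the IAO basis.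

Where on the path does the transition state lie? 36% of the stretch of the path in which the bonds change lies before the transition state. The atoms to watch are C3, C9, C7 and C5: 36% into the stretch of the path in which the bonds change, the electronic energy at B3LYP-D3(BJ)/def2-SVP in the gas phase stands at 11.8 kcal/mol above the complex of the two partners; C3-C9 is 2.36 Å long (bond order 0.25), C7-C5 is 2.42 Å long (0.22). The climb to the transition state comes out as an 11.8 kcal/mol barrier above the complex of the two partners, in electronic energy at B3LYP-D3(BJ)/def2-SVP in the gas phase. Beside it stands an 11.9 kcal/mol barrier above the complex of the two partners, in electronic energy at ωB97M-V/def2-TZVP//B3LYP-D3(BJ)/def2-SVP in the gas phase.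

How far have the two forming bonds come at the transition state? At the transition state the two forming bonds stand, on average, at 24% of their change in bond order; under 40% counts as early and over 60% as late, so it is early; the per cent of the stretch measures something else, the place on the way. And which of C3-C9 and C7-C5 has come further there? At the transition state, C3-C9 and C7-C5 are about equally far along. Do these two bonds change together or one after the other? Along the path C3-C9 and C7-C5 change together. Along the path the bonds change in one stage.

Then look again at C3 and C7 and their new partners C9 and C5: 99% into the stretch of the path in which the bonds change, the electronic energy at B3LYP-D3(BJ)/def2-SVP in the gas phase stands at 40.9 kcal/mol below the complex of the two partners; C3-C9 is 1.61 Å long (bond order 0.94), C7-C5 is 1.57 Å long (0.95).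

Note that the point at 99% of that stretch is not the path's end: its energy stands 16.0 kcal/mol above the minimum at the product end of the path. The calculation gives a -56.9 kcal/mol reaction energy between the minima at the two ends of the path, in electronic energy at B3LYP-D3(BJ)/def2-SVP in the gas phase.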